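Two molecules stand at the reactant end of the path, and every bond in them is still as drawn on the left here: `CO[c:4]1c(=O)o[cH:7][cH:9][cH:3]1.C[C:8]#[CH:1]>>CO[C@@:4]12C(=O)O[C@@H:7]([CH:9]=[CH:3]1)[C:8](C)=[CH:1]2`. As drawn, from left to right, this step is a Diels-Alder reaction of a 2-pyrone with an alkyne.

Start with the ring on the left. It has six atoms: C4, C3, C9, C7, the ring oxygen and the carbonyl carbon. C4 carries the methoxy group and stands next to the carbonyl carbon. C7 carries a hydrogen and stands next to the ring oxygen. Between those two run C3 and C9, each with one hydrogen. The partner is small: a chain of three carbons, with a methyl group on C8, a hydrogen on the end carbon C1, and a triple bond between C8 and C1.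

Now read across the arrow. C4 forms a new bond to C1, and C7 forms a new bond to C8, so two bonds form. C4 keeps its methoxy group and C8 keeps its methyl group. C3-C9 rises to a double bond, while C4-C3 and C9-C7 each drop to a single bond. C1-C8 is drawn triple on the left and double on the right. Three bridges of two atoms then join C4 and C7: the carbonyl carbon with the ring oxygen, C3 with C9, and C1 with C8.

That is what the drawing tells us. The rest has to come from the calculation, and it needs a footing. Barriers are counted from the complex of the two partners; unless something else is named they are given in electronic energy, in the gas phase, at B3LYP-D3(BJ)/def2-SVP. The charges are IAO charges and the bond orders are of Wiberg's kind, in the IAO basis.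

Take the two pairs that join, C4 with C1 and C7 with C8: at 3% of the stretch of the path in which the bonds change the electronic energy at B3LYP-D3(BJ)/def2-SVP in the gas phase is 15.0 kcal/mol above the complex of the two partners, with C4-C1 at 2.59 Å (bond order 0.05), C7-C8 at 2.61 Å (0.06).

Where does the transition state lie? The transition state lies at 38% of the stretch of the path in which the bonds change.

How high is it? The climb comes out as a 25.8 kcal/mol barrier above the complex of the two partners, in electronic energy at B3LYP-D3(BJ)/def2-SVP in the gas phase. Right beside it stands a 28.6 kcal/mol barrier above the complex of the two partners, in electronic energy at ωB97M-V/def2-TZVP//B3LYP-D3(BJ)/def2-SVP in the gas phase.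

How far have the bond changes come there? Judged by how far the bond changes have come at the transition state, 33% on average (under 40% early, over 60% late), the transition state is early; the per cent of the stretch says where it lies on the way, which is another measure.

Along the path the bonds change in one stage.

The atoms to watch are still C4, C1, C7 and C8: at 74% of the stretch of the path in which the bonds change the electronic energy at B3LYP-D3(BJ)/def2-SVP in the gas phase is 3.3 kcal/mol above the complex of the two partners, with C4-C1 at 1.98 Å (bond order 0.69), C7-C8 at 1.71 Å (0.85).

At 74% of that stretch the path is not yet at its end: the energy there lies 29.5 kcal/mol above the minimum at the product end of the path.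

For the whole step the calculation gives a reaction energy of -26.2 kcal/mol between the minima at the two ends of the path, in electronic energy at B3LYP-D3(BJ)/def2-SVP in the gas phase.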